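Three bonds have to be made and two broken in `FC(F)(F)[CH:2]=[CH2:6].C[C:1](=[O:4])[O:7][OH:5]>>FC(F)(F)[C@@H:2]1[CH2:6][O:5]1.C[C:1]([OH:4])=[O:7]`: C6-O5, C2-O5 and H5-O4 form, and O5-H5 and O5-O7 break. To a synthetic chemist this is an epoxidation, the alkene `[CH2:6]=[CH:2]C(F)(F)F` taking one oxygen from the peroxy acid `C[C:1](=[O:4])[O:7][OH:5]`. Start with the alkene. C2 carries the trifluoromethyl group and one hydrogen, and C6 is the methylene end of the double bond. In the peroxy acid the chain runs from the methyl group through C1 to O7, then O5, then H5, and C1 also bears O4 as its carbonyl oxygen. The oxygen that ends up in the epoxide is O5, the terminal oxygen of the peroxide link, the one holding H5. It has to give up both its neighbours, O7 and H5, and take on two carbons. C2, C6 and O5 close a three-membered ring, the epoxide `FC(F)(F)[C@@H:2]1[CH2:6][O:5]1`, and the trifluoromethyl group stays on C2, which is now a stereocentre, drawn as one hand. C6-C2 drops to a single bond. What remains of the peroxy acid is acetic acid, `C[C:1](=[O:7])[OH:4]`. Its two oxygens have swapped roles: the former H5 is now bonded to O4, C1-O4 drops to a single bond, and O7-C1 rises to a double bond. H5 stays among the atoms of the peroxy acid, passing from O5 to O4. All four molecules as drawn carry no formal charge. All of these changes belong to the same step, with one saddle point between the two partners and the two products. How high is that saddle point?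

Each number in a solvent rests on single points at the gas-phase geometries, in electronic energy at B3LYP-D3(BJ)/def2-SVP, and is set against the gas phase; the barrier is counted from the complex of the two partners; up to 0.5 kcal/mol counts as about the same. The calculation finds a barrier of 24.0 kcal/mol in the gas phase. The conductor-like model lowers the barrier by 2.5 kcal/mol in acetonitrile and lowers it by 1.3 kcal/mol in toluene. SMD lowers the barrier by 1.7 kcal/mol in acetonitrile and lowers it by 0.7 kcal/mol in toluene. Between the conductor-like model and SMD the barrier differs most for acetonitrile: by 0.8 kcal/mol, SMD's being the higher. By charge is meant the IAO charge. The named atoms are C2 and C6 of the alkene and C1, O4, O5, O7 and H5 of the peroxy acid, and at them C6-O5, C2-O5 and H5-O4 form, O5-H5 and O5-O7 break, C6-C2 and C1-O4 drop to single bonds, and O7-C1 rises to a double bond. At the transition state the named atoms bear about as much charge, signs aside, as at the reactant end of the path. In every 100 steps computed alike whose named atoms bear about as much charge, signs aside, at the transition state, acetonitrile in the conductor-like model lowers the barrier in 51, raises it in 16 and leaves it about the same in 33: this step belongs to the 51 with the lower barrier; in SMD acetonitrile lowers this step's barrier.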